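Question: for the step `C[C:7](=O)[C@:1]1(c2cccnc2)[CH:8]=[CH:2][CH:5]=[CH:3]1>>C[C:7](=O)[C@H:8]1[C:1](c2cccnc2)=[CH:3][CH:5]=[CH:2]1`, which bonds change, how high is the barrier, and where along the path does the transition state lie?

The reactant holds a five-membered carbon ring. C1, its saturated ring carbon, carries a pyridyl group and the acetyl group, bonded through the carbonyl carbon C7. Next to C1 in the ring stand C8 and C3, each with one hydrogen. As drawn, C7-C1 breaks and C7-C8 forms. C1-C3 rises to a double bond and C2-C5 rises to a double bond, while C8-C2 drops to a single bond and C5-C3 drops to a single bond. The acetyl group ends up on C8, which keeps its hydrogen, and the pyridyl group stays on C1.

As drawn, from left to right, this step is a [1,5]-sigmatropic shift of an acyl group around a cyclopentadiene ring.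

From the structures alone, the forecaster expected an acetyl group to move more easily than a simple alkyl group and, mistakenly, less easily than a hydrogen on the same ring; in such shifts acetyl generally moves about as easily as hydrogen, or more easily. The forecaster reasoned that the carbonyl carbon would take up electron density from the diene at the bridging geometry. The forecaster thought that the pyridyl group on C1 would add stabilization at the ring end that loses the acetyl group. The forecaster pictured C7 bridging C1 and C8 symmetrically at the transition state, so that the breaking and the forming bond should change together. The forecaster reasoned that a mildly exothermic step would put the transition state near the middle of the path. It reasoned that the whole step would run as a single stage through one transition state.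

What follows is electronic energy at B3LYP-D3(BJ)/def2-SVP in the gas phase wherever nothing else is named, with each barrier counted from the minimum at the reactant end of the path. By bond order is meant the Wiberg bond order in the IAO basis.

The atom to follow is C7: at 25% of the stretch of the path in which the bonds change the electronic energy at B3LYP-D3(BJ)/def2-SVP in the gas phase is 8.1 kcal/mol above the minimum at the reactant end of the path, with C7-C8 at 2.19 Å (bond order 0.11), C7-C1 at 1.66 Å (0.77).

Where does the transition state lie? The transition state comes at 49% of the stretch of the path in which the bonds change. For C7 between C8 and C1, at 50% of the stretch of the path in which the bonds change the electronic energy at B3LYP-D3(BJ)/def2-SVP in the gas phase is 15.5 kcal/mol above the minimum at the reactant end of the path, with C7-C8 at 1.97 Å (bond order 0.38), C7-C1 at 1.96 Å (0.39). At 50% of that stretch the path is not yet at its end: the energy there lies 25.1 kcal/mol above the minimum at the product end of the path. The step has a reaction energy in electronic energy between the minima at the two ends of the path at B3LYP-D3(BJ)/def2-SVP in the gas phase that comes to -9.6 kcal/mol.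

How high is the barrier? The calculation gives a barrier of 18.9 kcal/mol in electronic energy above the minimum at the reactant end of the path at ωB97M-V/def2-TZVP//B3LYP-D3(BJ)/def2-SVP in the gas phase. The path's own figure is a barrier of 15.5 kcal/mol in electronic energy above the minimum at the reactant end of the path at B3LYP-D3(BJ)/def2-SVP in the gas phase. The blind forecast of 27.0 kcal/mol for the barrier in electronic energy above the minimum at the reactant end of the path at B3LYP-D3(BJ)/def2-SVP in the gas phase was 11.5 kcal/mol too high.

Regarding the place of the transition state, the blind forecast that the transition state would be central holds: judged by how far the bond changes have come at the transition state, 46% on average (under 40% early, over 60% late), the transition state is central; the per cent of the stretch says where it lies on the way, which is another measure.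

Do the two bonds change together or one after the other? C7-C1 reaches half of its change at 47% of the stretch of the path in which the bonds change; C7-C8 reaches half of its change at 55% of that stretch. The blind forecast that the two bonds would change together along the path is one that these numbers lean against: they put the breaking of C7-C1 ahead, though not by enough on every measure for a firm call. As for the shape of the path, the forecast that the path would run in one stage holds: along the path the bonds change in one stage.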